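Which way and how far is the barrier of this step corrected, and what margin do I keep on a further step of its class?

Let us read the groups off the drawing: `Br[C:3]#[CH:1].C[S:8][OH:5]>>C[S@@:8]([C:3](Br)=[CH2:1])=[O:5]`. The step drawn here, read from left to right, is a syn addition of a sulfenic acid to an alkyne over five centres, giving the vinyl sulfoxide. In the alkyne, C3 bears the bromine, C1 bears one hydrogen, and a triple bond joins them. In the sulfenic acid, S8 bears a methyl group and O5, and O5 bears H5. The O5-H5 bond breaks. The C1-H5 bond forms, and the C3-S8 bond forms. C1-C3 drops to a double bond. In the product, C1 bears two hydrogens, C3 bears the bromine and the sulfur, and S8 bears the methyl group and C3, with a double bond to O5.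

The two barriers told here count from the separated molecules; in this class two molecules meet at the saddle point; all at B3LYP-D3(BJ)/def2-SVP in the gas phase, the geometries and harmonic frequencies too. The energy that vibrations keep at absolute zero, the zero-point energy, differs between starting point and saddle point: that difference is added to the electronic barrier. A barrier of 3.5 kcal/mol with zero-point energy stands beside this step's electronic barrier of 4.1 kcal/mol: the correction is -0.6 kcal/mol. Four in five corrections among 338 counted steps of this class fall between -1.6 kcal/mol and -0.7 kcal/mol; the median is -1.3 kcal/mol; the step told here lies over that range. The class's lesson for a further step: electronic barrier less 1.3 kcal/mol for the barrier with zero-point energy; a margin of 0.6 kcal/mol covered at least four in five counted steps. Tried on this step: 4.1 kcal/mol with 1.3 kcal/mol taken off comes to 2.8 kcal/mol; the calculation gives 3.5 kcal/mol: 0.7 kcal/mol off, outside the margin.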